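The forecaster had before it the drawn structures, the bonds that change, the level of theory and the medium, and none of the calculated values. The reactant is `[H]/[N:5]=[CH:7]/C(C)C/[C:3](=[CH:9]\N)[CH3:8]` and the product is `CC1C[C:3](=[CH2:8])[CH:9](N)[CH:7]1[NH2:5]`. Between these two drawings C9-C7 forms, and a five-membered carbon ring closes with it. N5-H8 forms and C8-H8 breaks, which places the hydrogen of the methyl carbon on the imine nitrogen. C3-C9 drops to a single bond, C8-C3 rises to a double bond, and C7-N5 drops to a single bond. The six reacting atoms make up a ring at the saddle point.

The forecaster reasoned, mistakenly, that the amino group on C9 should make that carbon nucleophilic toward C7; in an enamine the nucleophilic carbon is the far one, here C3. It reasoned that the imine nitrogen should accept the hydrogen more readily than a carbon terminus would. The forecaster thought that holding both reacting ends within one molecule should ease the closure of the ring. Against these points it reasoned that a hydrogen would have to be pulled from an ordinary methyl carbon, and that the conjugation of the amino group with the double bond would be given up. The forecaster concluded that the barrier should lie below what it assumed for a thermal reaction of this type between two separate molecules. On the look of the transition state, the forecaster expected a central position, with the hydrogen shared about equally between C8 and N5. It therefore guessed one and the same length for C8-H8 and N5-H8.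

The geometry of the saddle point comes next. The calculation gives 2.42 Å for C9-C7 and 1.20 Å for N5-H8 and 1.57 Å for C8-H8 at the transition state. A word on definitions belongs here: bond orders are Wiberg bond orders in the IAO basis and charges are IAO charges, at B3LYP-D3(BJ)/def2-SVP on the data set's geometries. On how far the two bonds to hydrogen have changed: N5-H8 has made 63% of its change in bond order at the transition state, and C8-H8 has made 67% of its change in bond order. On the carbon-carbon bond: C9-C7 has made 27% of its change in bond order. For the three bonds as a group, on average the three forming and breaking bonds stand at 52% of their change in bond order. The calculation also gives a synchronicity of 0.76 at the transition state.

The question of height needs a convention: barriers are counted from the reactant as the data set optimised it on its own; unless something else is named they are given in electronic energy, in the gas phase, at B3LYP-D3/TZVP. The RGD1 data set reports no path followed from this saddle point at a DFT level; it assigned the saddle point to this reaction with a trained classifier; the energies, at B3LYP-D3/TZVP, are the set's own, and the bond orders and charges are ours, at B3LYP-D3(BJ)/def2-SVP on the set's geometries. With that in place, the calculation gives a barrier in electronic energy at B3LYP-D3/TZVP in the gas phase (above the reactant as the data set optimised it on its own) that comes to 49.6 kcal/mol. For the balance between the two sides it gives a -2.8 kcal/mol reaction energy in electronic energy at B3LYP-D3/TZVP in the gas phase (between the molecules of the two sides, each as the data set optimised it on its own). The way back has a 52.3 kcal/mol reverse barrier in electronic energy at B3LYP-D3/TZVP in the gas phase (above the product as the data set optimised it on its own).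

The verdicts can now be taken item by item. On the height: the blind forecast of 23.0 kcal/mol for the barrier in electronic energy at B3LYP-D3/TZVP in the gas phase (above the reactant as the data set optimised it on its own) lies 26.6 kcal/mol under the calculated value. On the position of the saddle point: the blind forecast that the transition state would be central holds: the transition state is central. On the bond from nitrogen to hydrogen: the blind forecast of 1.35 Å for N5-H8 at the transition state is 0.15 Å longer than the calculated value and counts as a hit. On the bond from the methyl carbon to hydrogen: the forecast of 1.35 Å for C8-H8 is 0.22 Å shorter than the calculated value.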